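`C[n:3]1[n:2][n:5][c:6](-c2ccccc2-c2cccc(Cl)c2)[n:7]1`

Two groups sit on the ring of the starting material, a methyl group on N3 and an aryl group on C6, and the drawn reaction places them: `C[n:3]1[n:2][n:5][c:6](-c2ccccc2-c2cccc(Cl)c2)[n:7]1>>C[N-:3][N+:7]#[C:6]c1ccccc1-c1cccc(Cl)c1.[N:2]#[N:5]`. The step drawn here, read from left to right, is a loss of dinitrogen from a 2-substituted tetrazole to a nitrile imine.

The starting material, `C[n:3]1[n:2][n:5][c:6](-c2ccccc2-c2cccc(Cl)c2)[n:7]1`, is a five-membered ring of four nitrogens and one carbon, linked round the ring as N3, N2, N5, C6, N7. N3 has N2 and N7 as its ring neighbours. C6 is the lone ring carbon, with N5 and N7 on either side of it. The aryl group is a benzene ring, and the carbon next to its point of attachment bears a second benzene ring; that second ring holds a chlorine meta to the link between the two rings. No reacting atom carries a hydrogen, and the starting material has no formal charges.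

Two ring bonds break, C6-N5 and N3-N2, and the ring comes apart into two molecules. N2 and N5 leave as dinitrogen, `N#N`, joined to each other by a triple bond and to nothing else. The other product, `C[N-:3][N+:7]#[C:6]c1ccccc1-c1cccc(Cl)c1`, is an open chain: N3 with its methyl group, then N7, then C6 with the aryl group. N3 has a formal negative charge and N7 a formal positive charge, N3-N7 is drawn as a single bond, and C6-N7 is drawn as a triple bond. The product side has no pair of bonded atoms that was not already bonded in the ring.

All energies are electronic energies in the gas phase; by reaction energy is meant the difference between the separate, relaxed molecules of the two sides; one set of geometries, optimised at B3LYP-D3(BJ)/def2-SVP, serves both levels. From B3LYP/def2-SVP to B3LYP-D3(BJ)/def2-SVP this step's reaction energy goes from 21.0 kcal/mol to 23.5 kcal/mol; the shift is +2.5 kcal/mol. Over 274 counted steps of this class, the median shift is +3.6 kcal/mol, with eight of ten between +2.9 kcal/mol and +4.3 kcal/mol; this step, one of those counted, lies under that span. Given a further step of the class, its reaction energy at B3LYP/def2-SVP plus 3.6 kcal/mol stands for the one at B3LYP-D3(BJ)/def2-SVP, with a margin of 0.7 kcal/mol, as far as that span reaches from the median; such a margin covers the move from one level to the other and says nothing of the error left at the second. For this step the rule yields 21.0 kcal/mol plus 3.6 kcal/mol, that is 24.6 kcal/mol; the value computed at B3LYP-D3(BJ)/def2-SVP is 23.5 kcal/mol; the difference, 1.1 kcal/mol, is outside the margin.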